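We begin with the frontier orbitals of the two molecules on the board: partner A is `C[N-:3][N+:6]#[C:2]C(=O)OC`, which bears C2, N3 and N6, and partner B is `S=[C:4]=[N:7]c1ccccc1`, which bears C4 and N7. On partner A we find the HOMO of partner A at -6.5 eV at B3LYP-D3(BJ)/def2-SVP and the LUMO of partner A at -1.2 eV at B3LYP-D3(BJ)/def2-SVP. Partner B has the HOMO of partner B at -6.4 eV at B3LYP-D3(BJ)/def2-SVP and the LUMO of partner B at -1.4 eV at B3LYP-D3(BJ)/def2-SVP. Now we pair them across the two molecules: the gap from the HOMO of partner A to the LUMO of partner B at B3LYP-D3(BJ)/def2-SVP, 5.2 eV, and the gap from the HOMO of partner B to the LUMO of partner A at B3LYP-D3(BJ)/def2-SVP, 5.1 eV, are about the same. That leaves us a question to carry along: which partner gives charge to the other?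

Let us write the step out in full: `COC(=O)[C:2]#[N+:6][N-:3]C.S=[C:4]=[N:7]c1ccccc1>>COC(=O)[c:2]1[n:6][n:3](C)[c:4](=S)[n:7]1-c1ccccc1`. As drawn, from left to right, this step is a 1,3-dipolar cycloaddition of a nitrile imine to an isothiocyanate. This way round at the carbon-nitrogen double bond is one of several ways in which these two partners could add: at either double bond of the isothiocyanate group, and either way round at each; calculation alone does not settle which way such partners take in an experiment.

Now we read the drawing slowly. C2 carries the ester group and a triple bond to N6, which bears a formal positive charge. N6 is joined to N3, which bears a formal negative charge and a methyl group. On the other molecule, C4 carries the sulfur and a double bond to N7, and N7 carries the phenyl ring. Two bonds form, C2-N7 and N3-C4. The product holds C2, N6, N3, C4 and N7 in a five-membered ring.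

What do we want to know? How long are the two new bonds at the transition state, and does one of them come along sooner? The optimised transition state has 2.72 Å for C2-N7 and 1.87 Å for N3-C4 at the transition state. For scale, the closed ring has a C2-N7 distance of 1.39 Å at the product end of the path and an N3-C4 distance of 1.38 Å.

To talk about progress, we fix our terms: charges are IAO charges and bond orders are Wiberg bond orders in the IAO basis, at B3LYP-D3(BJ)/def2-SVP. So how far has each new bond come? N3-C4 stands at 38% of its change in bond order at the transition state, and C2-N7 stands at 7% of its change in bond order. Along the path N3-C4 changes before C2-N7. The path has a single stage, and this is an early transition state.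

Back to our question about charge. At this point on the path, partner A has given up 0.34 e of charge at the transition state, and partner B has taken up 0.34 e of charge at the transition state.

Next come the energies, and we settle the ground rules: the setting, unless another is named: electronic energy, ωB97M-V/def2-TZVP//B3LYP-D3(BJ)/def2-SVP, the gas phase; a barrier is measured from the separated molecules. What does it cost to bend each partner into shape? The electronic distortion energy of partner A at B3LYP-D3(BJ)/def2-SVP in the gas phase, 6.7 kcal/mol, is smaller than that of partner B, 20.9 kcal/mol. Set against those costs, the calculation has an electronic interaction energy of -19.4 kcal/mol between the two distorted partners at the transition state at B3LYP-D3(BJ)/def2-SVP in the gas phase. The 6.7 kcal/mol of electronic energy to distort partner A, the 20.9 kcal/mol of electronic energy to distort partner B and the electronic interaction energy of -19.4 kcal/mol between them add up to the barrier of 8.2 kcal/mol in electronic energy above the separated molecules at B3LYP-D3(BJ)/def2-SVP in the gas phase.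

How high is the climb with the larger basis on the same geometries? We arrive at a barrier of 13.0 kcal/mol above the separated molecules, in electronic energy at ωB97M-V/def2-TZVP//B3LYP-D3(BJ)/def2-SVP in the gas phase. And where does the step end? The path closes with a -80.6 kcal/mol reaction energy between the separate, relaxed molecules of the two sides, in electronic energy at ωB97M-V/def2-TZVP//B3LYP-D3(BJ)/def2-SVP in the gas phase.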